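`CO[C:5]([CH:4]=[CH2:9])=[CH2:3].N#C/[CH:6]=[CH:2]/Cl`

Start with the ring of six atoms in which the bonds change: C9, C4, C5, C3, C2 and C6. You can trace it on the labelled reaction, `CO[C:5]([CH:4]=[CH2:9])=[CH2:3].N#C/[CH:6]=[CH:2]/Cl>>CO[C:5]1=[CH:4][CH2:9][C@@H:6](C#N)[C@H:2](Cl)[CH2:3]1`. The diene `[CH2:9]=[CH:4][C:5](=[CH2:3])OC` brings C9, C4, C5 and C3, and it carries a methoxy group on C5. The other molecule, `N#C/[CH:6]=[CH:2]/Cl`, brings C6 with its cyano group and C2 with its chlorine. What has to happen? C9-C6 forms and C3-C2 forms, two new bonds in all. C9-C4 drops to a single bond, C5-C3 drops to a single bond, C6-C2 drops to a single bond, and C4-C5 rises to a double bond. The product `COC1=CC[C@@H](C#N)[C@H](Cl)C1` is a six-membered carbocycle. The transition state is the endo one.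

Now the question for today: how high is the barrier of this one saddle point? And does the answer stay put when the same geometries are handed to another level of theory, or to a solvent model? Before any energy you need a convention: the level is ωB97M-V/def2-TZVP//B3LYP-D3(BJ)/def2-SVP in the gas phase and the energies are given in electronic energy, unless something else is named; a barrier is counted from the separated molecules. Under that convention, the calculation gives a 20.4 kcal/mol barrier in electronic energy above the separated molecules at ωB97M-V/def2-TZVP//B3LYP-D3(BJ)/def2-SVP in the gas phase.

What do the other levels say for the same structures? Set side by side, on the geometries optimised at B3LYP-D3(BJ)/def2-SVP, the saddle point's and those of the minima on both sides, the barrier in electronic energy above the separated molecules in the gas phase comes to 12.7 kcal/mol at B3LYP-D3(BJ)/def2-SVP, 22.5 kcal/mol at B3LYP/6-31G(d), 17.4 kcal/mol at M06-2X/6-311+G(d,p), 19.9 kcal/mol at M06-2X/def2-TZVP and 20.4 kcal/mol at ωB97M-V/def2-TZVP. You can also read each one against the level that produced the geometries. For the first of them, in electronic energy in the gas phase, the change from B3LYP-D3(BJ)/def2-SVP to B3LYP/6-31G(d)//B3LYP-D3(BJ)/def2-SVP raises the barrier, counted from the separated molecules, by 9.8 kcal/mol. Turning to the next functional, in electronic energy in the gas phase, the change from B3LYP-D3(BJ)/def2-SVP to M06-2X/6-311+G(d,p)//B3LYP-D3(BJ)/def2-SVP raises the barrier, counted from the separated molecules, by 4.7 kcal/mol. With the other basis set on that functional, in electronic energy in the gas phase, the change from B3LYP-D3(BJ)/def2-SVP to M06-2X/def2-TZVP//B3LYP-D3(BJ)/def2-SVP raises the barrier, counted from the separated molecules, by 7.2 kcal/mol.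

What about the medium? Take toluene to begin with: going from the gas phase to a conductor-like polarizable continuum model of toluene at B3LYP-D3(BJ)/def2-SVP, in electronic energy, moves the barrier, counted from the separated molecules, by 0.6 kcal/mol, which counts as about the same. With the second model of the same solvent, going from the gas phase to the SMD (solvation model based on density) continuum model of toluene at B3LYP-D3(BJ)/def2-SVP, in electronic energy, moves the barrier, counted from the separated molecules, by 0.2 kcal/mol, which counts as about the same. And for acetonitrile, going from the gas phase to the SMD (solvation model based on density) continuum model of acetonitrile at B3LYP-D3(BJ)/def2-SVP, in electronic energy, moves the barrier, counted from the separated molecules, by 0.3 kcal/mol, which counts as about the same.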